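The forecaster reasoned from the drawn step `C[SiH:6](C)[C:7](c1ccccc1F)=[O:9]>>C[SiH:6](C)[O:9][C:7]c1ccccc1F` that the strong preference of silicon for oxygen should be the driving force. As drawn, from left to right, this step is a 1,2-shift of silicon from carbon to oxygen in an acylsilane. On the left of the drawing, Si6 is bonded to C7, and C7 bears O9 and an aryl ring with fluorine beside the point of attachment. Si6 carries two methyl groups and a hydrogen on both sides. On the right, Si6 is bonded to O9, and C7 is left bonded to O9 and the ring alone. Si6-O9 forms, Si6-C7 breaks and C7-O9 drops to a single bond.

The forecaster argued that the price should be the loss of the carbon-oxygen double bond and the creation of a carbene centre. The forecaster assumed that the oxygen lone pair and the aryl ring should stabilise the carbene, and it still judged the product to lie well above the acylsilane. The forecaster inferred that the transition state should resemble that product. It pictured silicon moved toward the oxygen, with the carbon-oxygen bond lengthened toward a single bond. It assumed that the two methyl groups and the hydrogen on silicon should leave a five-coordinate arrangement accessible. Both partial bonds to silicon were expected to be stretched beyond normal single-bond values, and the forecaster expected a definite length for each. The forecaster judged the carbene a high-energy product and expected a barrier to match. The forecaster expected a late transition state to go with that barrier.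

The computed path can be taken in three parts: geometry, energy and the state of the bonds at the saddle point. The optimised saddle point has a single imaginary frequency of 135i cm-1. Of the stretching of the two forming and breaking bonds in the imaginary mode, Si6-C7 makes up 65%. For the forming bond the calculation has Si6-O9 measuring 1.74 Å at the product end of the path, and the saddle point has Si6-O9 measuring 1.84 Å at the transition state. The forecast of 1.90 Å for Si6-O9 is 0.06 Å longer than the calculated value and counts as a hit. The breaking bond opens the path as Si6-C7 measuring 1.95 Å at the reactant end of the path, and the saddle point has Si6-C7 measuring 2.06 Å at the transition state. The forecast of 2.25 Å for Si6-C7 is 0.19 Å longer than the calculated value.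

The energy comes next. Here the level is ωB97M-V/def2-TZVP//B3LYP-D3(BJ)/def2-SVP in the gas phase, energies are told in free energy (low modes after Grimme, 1 atm) and a barrier is measured from the reactant at its lowest located minimum, save where something else is named. For the step as a whole the calculation gives a reaction energy of 24.4 kcal/mol in free energy (low modes after Grimme, 1 atm) between the reactant and the product, each at its lowest located minimum at ωB97M-V/def2-TZVP//B3LYP-D3(BJ)/def2-SVP in the gas phase. For the climb to the saddle point it has a 29.2 kcal/mol barrier in free energy (low modes after Grimme, 1 atm) above the reactant at its lowest located minimum at ωB97M-V/def2-TZVP//B3LYP-D3(BJ)/def2-SVP in the gas phase. The blind forecast of 29.0 kcal/mol for the barrier in free energy (low modes after Grimme, 1 atm) above the reactant at its lowest located minimum at ωB97M-V/def2-TZVP//B3LYP-D3(BJ)/def2-SVP in the gas phase lies 0.2 kcal/mol under the calculated value and counts as a hit.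

What remains is the electronic state of the saddle point. Charges are IAO charges and bond orders are Wiberg bond orders in the IAO basis, at B3LYP-D3(BJ)/def2-SVP. The optimised structure carries a bond order of 0.44 for Si6-O9 at the transition state, a bond order of 0.47 for Si6-C7 and a bond order of 1.53 for C7-O9. And what of the charges on the three reacting atoms? Si6 holds 0.90 e on Si6 at the reactant end of the path, then 1.10 e on Si6 at the transition state. C7 holds 0.11 e on C7 at the reactant end of the path, then 0.02 e on C7 at the transition state. O9 holds -0.40 e on O9 at the reactant end of the path, then -0.48 e on O9 at the transition state. How far have the two drawn bonds travelled? Si6-O9 has covered 63% of the way to its product bond order, and Si6-C7 has covered 48% of the way to its product bond order. At the transition state, Si6-C7 is less advanced than Si6-O9. The two forming and breaking bonds have made 55% of their change in bond order on average at the transition state. The blind forecast that the transition state would be late does not hold: the saddle point is central.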